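`[CH-:7]=[NH2+:9].CO/C(C)=[CH:4]/N`

An amino group and H4 sit on C4 in the reaction `[CH-:7]=[NH2+:9].CO/C(C)=[CH:4]/N>>CO/C(C)=[C:4](/N)[CH2:7][NH2:9]`, and the carbon joined to C4 by the double bond carries a methoxy group and a methyl group. Steps of two public data sets, computed anew, with the same pattern of forming, breaking and order-changing bonds between the same elements make up its class.

One reactant, `[CH-:7]=[NH2+:9]`, has two heavy atoms, C7 and N9, joined by a double bond. C7 bears one hydrogen and a formal negative charge. N9 bears two hydrogens and a formal positive charge, and the two charges cancel over the molecule. The other reactant, `CO/C(C)=[CH:4]/N`, is an alkene with a single hydrogen on its double bond, and that hydrogen is H4. The remaining positions on the double bond hold the oxygen of the methoxy group and the carbon of the methyl group on one alkene carbon, and the nitrogen of the amino group on C4.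

The reacting atoms are C4, H4, C7 and N9. C4-H4 breaks. C7-H4 forms as a new bond to hydrogen, and C7-C4 forms as a new carbon-carbon bond. C7-N9 drops to a single bond, and N9 stays bonded to C7. The methoxy group, the methyl group, the amino group on C4 and the alkene double bond stay in place as drawn. At the saddle point of this step, C4, C7 and H4 form a ring of three atoms, and C7-N9 lies outside that ring. In the product, `CO/C(C)=[C:4](/N)[CH2:7][NH2:9]`, C4 bears an aminomethyl group in place of H4, C7 bears two hydrogens, one of them the former H4, and N9 is an uncharged amino nitrogen.

Gas phase, electronic energies, barriers from the separated molecules; the geometries come from B3LYP-D3(BJ)/def2-SVP. This step's barrier reads 22.5 kcal/mol at B3LYP/def2-SVP and 17.9 kcal/mol at B3LYP-D3(BJ)/def2-SVP, a move by -4.6 kcal/mol. Among the 48 steps of its class computed alike the median move is -4.5 kcal/mol; between -6.2 kcal/mol and -3.6 kcal/mol lie eight of ten: this step lies inside that span. A next step of this class computed alike: its barrier at B3LYP/def2-SVP plus the class's median, give or take 1.7 kcal/mol, is what to expect at B3LYP-D3(BJ)/def2-SVP: it held in eight of ten or more of these steps. This step's own sum, 18.0 kcal/mol, misses its barrier at B3LYP-D3(BJ)/def2-SVP by 0.1 kcal/mol: within the allowance; without the median added the miss is 4.6 kcal/mol; this step is one of the 48 steps counted.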